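`C/[N+:2]([CH2-:7])=[CH:9]/[C:1](C)=O.C/[CH:8]=[N:4]/C`

Two bonds have to be made, C9-C8 and C7-N4, and as drawn none has to be broken outright: `C/[N+:2]([CH2-:7])=[CH:9]/[C:1](C)=O.C/[CH:8]=[N:4]/C>>C[N:2]1[CH2:7][N:4](C)[C@H:8](C)[C@H:9]1[C:1](C)=O`. C8-N4 and N2-C9 each drop to a single bond. The step drawn here, read from left to right, is a 1,3-dipolar cycloaddition of an azomethine ylide to an imine.

Take the atoms one at a time and trust nothing unread. In the azomethine ylide `[CH2-:7]/[N+:2](C)=[CH:9]\[C:1](C)=O`, C7 is a methylene end with a formal negative charge, and it is bonded to N2, which holds the formal positive charge and a methyl group. N2 is double-bonded to C9, and C9 bears a hydrogen and the carbonyl group whose carbon is C1. In the imine `C/[CH:8]=[N:4]/C`, C8 bears a methyl group and a hydrogen and is double-bonded to N4, which bears a methyl group as well. So C7 has to meet N4, and C9 has to meet C8. Check that against the product `C[C:1](=O)[C@@H:9]1[C@@H:8](C)[N:4](C)[CH2:7][N:2]1C`, which has a five-membered ring. That ring runs N2, C7, N4, C8, C9 and back to N2. C9-C1 is single in both drawings, and so is C7-N2. The carbonyl group stays on C9. The transition state in the calculation is endo, with the C1 carbonyl group s-cis to the N2-C9 double bond.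

Before any figure is trusted, the terms must be plain. Unless the sentence names something else, read every energy as electronic energy at B3LYP-D3(BJ)/def2-SVP in the gas phase and every barrier as measured from the complex of the two partners. Bond orders are Wiberg bond orders in the IAO basis.

What separates C9 from C8, and C7 from N4, at the foot of the path? In the calculation, 2% of the way along the stretch of the path in which the bonds change, the electronic energy at B3LYP-D3(BJ)/def2-SVP in the gas phase lies 3.9 kcal/mol above the complex of the two partners; C9-C8 measures 2.82 Å (bond order 0.05), C7-N4 measures 2.60 Å (0.07).

Where does the transition state lie? The transition state is reached at 49% of the stretch of the path in which the bonds change. How much of the change in the two forming bonds has happened there? The two forming bonds have made 39% of their change in bond order at the transition state, on average: by that measure (under 40% early, over 60% late) it is early; where it lies on the way, in per cent of the stretch, is another measure. The path runs in one stage.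

How high is that saddle point? The climb comes out as a 12.9 kcal/mol barrier at B3LYP-D3(BJ)/def2-SVP in the gas phase, in electronic energy, above the complex of the two partners. Beside it stands a 14.9 kcal/mol barrier at ωB97M-V/def2-TZVP//B3LYP-D3(BJ)/def2-SVP in the gas phase, in electronic energy, above the complex of the two partners.

Beyond the transition state, what do C9-C8 and C7-N4 measure? 74% of the way along the stretch of the path in which the bonds change, the electronic energy at B3LYP-D3(BJ)/def2-SVP in the gas phase lies 2.1 kcal/mol above the complex of the two partners; C9-C8 measures 2.10 Å (bond order 0.58), C7-N4 measures 1.63 Å (0.84).

From the point at 74% of that stretch the energy has 30.8 kcal/mol yet to fall to the minimum at the product end of the path. The step has a reaction energy of -28.7 kcal/mol at B3LYP-D3(BJ)/def2-SVP in the gas phase, in electronic energy, between the minima at the two ends of the path.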